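Two furans, `N#C[c:9]1[cH:1][cH:3]o[cH:4]1` and `CO[c:9]1[cH:1][cH:3]o[cH:4]1`, meet the same alkene, `[CH2:5]=[CH:7]C(=O)C(F)(F)F`, and they differ in one group only: a cyano group or a methoxy group on C9. In both furans C9 is bonded to C1 and to C4, and C3 and C4 are the ring carbons that flank the oxygen. Two bonds form: C4 joins C7, the alkene carbon that bears the trifluoromethyl ketone group, and C3 joins C5, the methylene end. C9 takes part in neither new bond, so the varied group sits next to C4, a carbon that gains a bond.

The forecaster reasoned that the methoxy group would feed electron density into the furan and lower the barrier. The forecaster thought that the cyano group would draw density out of the ring and raise the barrier. It argued that C4 bonding to C7 would be the less matched pairing for the methoxy furan and would cost part of that benefit. The forecaster concluded that the methoxy member should still have the lower barrier and that this loss should narrow the gap.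

What follows is electronic energy at ωB97M-V/def2-TZVP on geometries from B3LYP-D3(BJ)/def2-SVP in the gas phase wherever nothing else is named, with each barrier counted from the separated molecules. The blind forecast that the methoxy member would have the lower barrier holds: the barrier in electronic energy above the separated molecules at ωB97M-V/def2-TZVP//B3LYP-D3(BJ)/def2-SVP in the gas phase for the cyano member, 16.3 kcal/mol, is higher than that for the methoxy member, 8.7 kcal/mol. For the size of the gap, the blind forecast of 3.0 kcal/mol for the gap by which the methoxy member would lie below the other, both barriers taken in electronic energy above the separated molecules at ωB97M-V/def2-TZVP//B3LYP-D3(BJ)/def2-SVP in the gas phase, came out 4.6 kcal/mol too small. The barrier in electronic energy above the separated molecules at ωB97M-V/def2-TZVP//B3LYP-D3(BJ)/def2-SVP in the gas phase of the cyano member lies 7.6 kcal/mol above that of the methoxy member. Beside this stands a second pair of barriers: the barrier in electronic energy above the separated molecules at B3LYP-D3(BJ)/def2-SVP in the gas phase for the methoxy member, 1.9 kcal/mol, is lower than that for the cyano member, 10.4 kcal/mol.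

Charges are IAO charges and bond orders are Wiberg bond orders in the IAO basis, at B3LYP-D3(BJ)/def2-SVP. The group on C9 stands next to C4, and the new bond at that atom is C4-C7. Here, C4-C7 at the transition state of the cyano member, 2.54 Å, is shorter than that bond at the transition state of the methoxy member, 2.66 Å. C3 is separated from C9 by C1, and the new bond there is C3-C5. For this bond, C3-C5 at the transition state of the cyano member, 1.87 Å, is shorter than that bond at the transition state of the methoxy member, 1.93 Å. C3-C5 is further along than C4-C7 at the transition state of the cyano member, and at the transition state of the methoxy member, C4-C7 is less advanced than C3-C5. The transition state of the cyano member is central, while the transition state of the methoxy member is early. On C4 itself, the charge on C4 at the transition state of the methoxy member, 0.05 e, is more negative than that at the transition state of the cyano member, 0.09 e. The two members are about the same in the charge on C3, the charge on C5 and the charge on C7, all at the transition state.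

The products, `N#C[C:9]1=[CH:1][C@H:3]2[CH2:5][C@@H:7](C(=O)C(F)(F)F)[C@@H:4]1O2` and `CO[C:9]1=[CH:1][C@@H:3]2[CH2:5][C@H:7](C(=O)C(F)(F)F)[C@H:4]1O2`, have a double bond drawn between C1 and C9 and an oxygen atom bridging C3 and C4. The reaction energy in electronic energy between the separate, relaxed molecules of the two sides at ωB97M-V/def2-TZVP//B3LYP-D3(BJ)/def2-SVP in the gas phase for the methoxy member, -21.6 kcal/mol, is lower than that for the cyano member, -13.9 kcal/mol. Does the barrier go along with the C4-C7 distance at the transition state? In this pair the lower barrier in electronic energy above the separated molecules at ωB97M-V/def2-TZVP//B3LYP-D3(BJ)/def2-SVP in the gas phase goes with the longer C4-C7 distance at the transition state.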